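Trust nothing yet but the drawings: the first reaction is `C[C:11](=[CH2:4])/[C:5](O)=[CH:1]/N.C[CH3:8]>>C[C:11]([CH3:4])=[C:5](O)[CH:1](N)[CH2:8]C`, and the second reaction is `C=[C:2]=[C:12]=C.C[C:13](=O)[NH2:7]>>C=[C:2]([C:12](=C)[NH2:7])[C:13](C)=O`.

Of the addition of ethane across a substituted diene and the insertion of butatriene into the carbon-nitrogen bond of acetamide, which has the higher barrier in electronic energy, and which in free energy?

Start with the left side of the ethane addition. One partner is a chain of four carbons, C4, C11, C5 and C1, with a double bond at each end of the chain: a diene. C4 is a bare methylene end. C11 carries a methyl group, C5 a hydroxyl group, and C1 an amino group and a hydrogen. The other partner is ethane, a molecule with no functional group at all; C8 is one of its carbons and H8 is one of the hydrogens on C8.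

What must change can be read straight off the labels. H8 leaves C8 and arrives at C4: C8-H8 breaks and C4-H8 forms. C8 itself goes to the far end of the chain: C1-C8 forms. The tally is two new bonds and one broken. Inside the chain the drawn double bonds move: C1-C5 drops to a single bond, C4-C11 drops to a single bond, and C5-C11 rises to a double bond. The reacting atoms are C4, C11, C5, C1, C8 and H8, and at the transition state they form a ring of six atoms.

Now check the product atom by atom, with no atom taken on faith. C4 has become a methyl group, and C11 now carries two methyl groups. C5 keeps its hydroxyl group and has its double bond to C11, the one double bond left in the molecule. C1 is now a saturated carbon bearing the amino group, a hydrogen and an ethyl group, and the methylene of that ethyl group is C8. The hydroxyl group sits on a doubly bonded carbon at the start and at the end.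

The second reaction draws other molecules altogether. Butatriene is a run of four carbons joined by three consecutive double bonds, with a methylene group at each end and C2 and C12 as its inner carbons. Acetamide carries a methyl group, an oxygen and the amino nitrogen N7 on its carbon C13. C13-N7 is the amide bond, and it breaks. Its two ends go to the inner carbons of butatriene: C13-C2 forms and N7-C12 forms, and C12-C2 drops to a single bond. The tally again reads two new bonds and one broken. The reacting atoms C2, C12, N7 and C13 form a ring of four atoms at the transition state.

The same check on this product: the acetyl group, C13 with its methyl group and oxygen, now stands on C2, and the amino group stands on C12. Each of C2 and C12 keeps a double bond to its methylene, and the cumulated chain has become a diene. The amide is gone: C13 and N7 sit apart, with C2 and C12 between them. The hydrogens on N7 stay on N7.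

Laid side by side, the two accounts share a plan. In each, one partner gives up a single bond, the two ends of that bond go to two carbons of the unsaturated partner, and a new carbon-carbon bond is among those formed. Every atom drawn at the start stands in the product. They part in what the broken bond joins: a carbon and a hydrogen in the ethane addition, a carbon and a nitrogen in the butatriene insertion. They part in the unsaturated partner too, a diene with three substituents in one drawing and a bare cumulated chain in the other, and in the ring of reacting atoms.

On the pairing of the ethane addition with the butatriene insertion, in the first reaction a hydrogen is among the atoms whose bonds form or break, in the second reaction none is; both start from two molecules and end as one; the two are paired because their electronic barriers lie within 5.0 kcal/mol, their heavy atoms within three, they share no molecule and are not of one class.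

The level is ωB97M-V/def2-TZVP on geometries from B3LYP-D3(BJ)/def2-SVP in the gas phase throughout; each barrier is counted from the separated molecules. Zero-point and thermal terms come from a frequency calculation at B3LYP-D3(BJ)/def2-SVP, at 298.15 K.

For the first reaction, in kcal/mol: 57.3 in electronic energy, 55.1 with zero-point energy, 54.6 as an enthalpy, 66.0 as a free energy (harmonic, 1 atm), 64.2 as a free energy (low modes after Grimme, 1 M). From electronic energy to free energy, the second reaction's barrier in kcal/mol reads 54.0 (electronic energy), 55.3 (zero-point energy added), 54.1 (enthalpy), 67.9 (free energy, harmonic, 1 atm), 65.7 (free energy, low modes after Grimme, 1 M).

From 1 atm to 1 M both free-energy barriers fall by 1.9 kcal/mol at 298.15 K (RT ln 24.46): in each reaction two molecules become one saddle point. Apart from the standard state, the last step moves the first reaction's barrier by +0.1 and the second's by -0.3 kcal/mol: the low modes' treatment after Grimme.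

In electronic energy the first reaction's barrier is the higher by 3.3 kcal/mol; in free energy (low modes after Grimme, 1 M) the second reaction's is, by 1.5 kcal/mol: the order has turned round. Zero-point energy gives -3.5, the step to enthalpy +0.7, the step to free energy -2.4 and the last step +0.4 kcal/mol to the first reaction's barrier less the second's; a plus raises the first reaction's barrier against the second's. No other step moves the gap as far as zero-point energy does; among pairs of this kind (a hydrogen at the changing bonds in one reaction alone; both from two molecules to one) chosen as this one is, computed alike, in which one step leads at all, it is that step in 57 of every 100; zero-point energy and the step to enthalpy pull against each other. Zero-point energy shifts the first reaction's barrier by -2.2 and the second reaction's by +1.3 kcal/mol; the lower of the two steps is the first reaction's.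

In the drawing, C8-H8, the bond that breaks, sits in ethane, on the carbon that ends up joined to C1.

Counted off the drawings, the first reaction has fifteen bonds to hydrogen at its start and the second nine. The first reaction has fifteen modes above 2,500 cm-1 in the two separate molecules and fourteen at the saddle point; the second has nine and nine; in both the first count equals the number of bonds to hydrogen atoms; the first reaction has one such mode fewer at its saddle point and one bond to hydrogen that breaks, C8-H8; the second reaction has none fewer and none that breaks. The modes above 2,500 cm-1 move the first reaction's barrier by -4.2 and the second's by -0.5 kcal/mol: the first reaction's part is the lower; all other modes together move the first's by +2.0 and the second's by +1.8 kcal/mol.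

As in 67 of 100 pairs of this kind, the reaction with a hydrogen among the atoms whose bonds form or break has the lower zero-point step; this share is counted over all pairs of the kind, and asks only which zero-point step is the lower. The modes above 2,500 cm-1 are the stretches of the bonds to hydrogen; in the first reaction the hydrogen whose bond breaks has no such stretch at the saddle point, and that stretch's zero-point energy comes off the barrier; all other modes together close again 0.2 kcal/mol of the gap of 3.7 kcal/mol that the modes above 2,500 cm-1 put between the two zero-point steps.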